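I look first for the bond that forms and the bond that breaks in this step: `[Pd+:6](<-[OH:3][B-:5]([c:1]1ccc(F)cc1)(O)O)([c:4]1nc(C)c(C[S@](=O)(C)=NC(=O)c2ccc(C)cc2)s1)<-[P:2](C)(C(C)(C)C)C(C)(C)C>>[Pd:6](<-[OH:3][B:5](O)O)(<-[P:2](C(C)(C)C)(C(C)(C)C)C)([c:1]1ccc(cc1)F)[c:4]1sc(C[S@@](=NC(=O)c2ccc(C)cc2)(C)=O)c(C)n1`. C1 leaves B5 for Pd6. The step is a transmetalation from boron to palladium. I read the start atom by atom. Pd6 holds a thiazole ring through C4 and the borate oxygen O3. B5 holds a para-fluorophenyl ring through C1, two hydroxy groups and that same O3. The origin of geometries and energies is OrbMol v2, which is a neural network potential. Pd6 carries di-tert-butylmethylphosphine through P2. The drawing leaves it out, but C1 bridges B5 and Pd6 from the start. The thiazole also carries a methyl group and a side chain with a sulfoximine, and I see that chain pass through the step untouched. The start drawing puts a positive charge on Pd6 and a negative charge on B5, and the end drawing has both atoms neutral. In the end drawing, B5 keeps all three oxygens and O3 still points at Pd6. This is one step of the cycle, from a complex taken as formed. The drawing leaves me with questions. How do the four atoms around Pd6 sit at the top of the path? How far has C1 travelled by then? What happens to the shape at B5, and does O3 hold on to both of its partners? I take the geometry in order. At the saddle point the four atoms on Pd6 pair off, C1 across from P2 and O3 across from C4. At the saddle point Pd6-C1 reads 2.15 Å; it is 2.35 Å in the first minimum and 2.04 Å in the second minimum. C1-B5 passes from 1.65 Å in the first minimum to 2.02 Å in the transition structure. In the first minimum B5-O3 is 1.55 Å, at the saddle point 1.47 Å, in the second minimum 1.40 Å. The total of the angles between the oxygens at B5 is 329° in the first minimum, 343° at the saddle and 360° in the second minimum. In the first minimum Pd6-O3 is 2.12 Å, at the transition state 2.15 Å. Pd6-P2 comes to 2.32 Å at the saddle, against 2.27 Å in the first minimum and 2.39 Å in the second minimum. The angle C4-Pd6-O3 passes from 174° in the first minimum to 170° at the transition state and to 170° in the second minimum. The potential was built to copy ωB97M-V/def2-TZVPD. With the shapes in hand, I turn to the energies. Numbers mean gas-phase electronic energy, counted from the starting form. I find that this step climbs a 12.0 kcal/mol barrier. One starting conformer stands behind the barrier. The end lies at -0.2 kcal/mol against the start, which counts as level.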